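Bonds to make, read off `c1ccc([CH:2]=[N+:9]=[N-:5])cc1.FC(F)(F)OC[C:6]#[CH:4]>>FC(F)(F)OC[C:6]1=[CH:4][N:5]=[N:9][C@@H:2]1c1ccccc1`: C2-C6 and N5-C4. Nothing drawn comes apart completely; every atom of both reactants ends up in the one product. C2-N9 drops to a single bond, and C6-C4 goes from a triple to a double bond. C2 carries the phenyl ring and N9, the middle nitrogen, and N5 is the end nitrogen. C4 is the alkyne carbon with the hydrogen, and C6 carries the methylene group that bears the trifluoromethoxy group. In the drawn product C2, C6, C4, N5 and N9 make a five-membered ring.

As drawn, from left to right, this step is a 1,3-dipolar cycloaddition of a diazo compound to an alkyne.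

The saddle point and the minima on both sides were optimised at B3LYP-D3(BJ)/def2-SVP, and at the saddle point the reacting atoms form a ring of five atoms. Every other level in these notes is a single point on those structures. Open questions: how high is the barrier, how much energy separates the two sides, and how far do those numbers differ from level to level?

Ground rule for all of this: the setting, unless another is named: electronic energy, B3LYP-D3(BJ)/def2-SVP, the gas phase, with a barrier measured from the separated molecules.

The calculation puts the step at a 7.9 kcal/mol barrier in electronic energy above the separated molecules at B3LYP-D3(BJ)/def2-SVP in the gas phase. Between reactants and product it has a reaction energy that comes to -52.8 kcal/mol in electronic energy between the separate, relaxed molecules of the two sides at B3LYP-D3(BJ)/def2-SVP in the gas phase. Those two values are the reference for every shift below.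

Now the single points, one functional name after another, one basis set after another. The list opens with B3LYP/6-31G(d). What stands there for the saddle point? The structures from above carry a 15.1 kcal/mol barrier in electronic energy above the separated molecules at B3LYP/6-31G(d)//B3LYP-D3(BJ)/def2-SVP in the gas phase. And for the two sides? Here the step shows a reaction energy that comes to -48.7 kcal/mol in electronic energy between the separate, relaxed molecules of the two sides at B3LYP/6-31G(d)//B3LYP-D3(BJ)/def2-SVP in the gas phase. With B3LYP-D3(BJ)/def2-SVP as the reference, B3LYP/6-31G(d)//B3LYP-D3(BJ)/def2-SVP gives a barrier, counted from the separated molecules, that is 7.2 kcal/mol higher, in electronic energy in the gas phase.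

On to PBE0-D3(BJ)/def2-SVP, which has the basis set of the geometry's own level. The saddle point there comes with a 7.5 kcal/mol barrier in electronic energy above the separated molecules at PBE0-D3(BJ)/def2-SVP//B3LYP-D3(BJ)/def2-SVP in the gas phase. Between the two sides stands a reaction energy that comes to -61.2 kcal/mol in electronic energy between the separate, relaxed molecules of the two sides at PBE0-D3(BJ)/def2-SVP//B3LYP-D3(BJ)/def2-SVP in the gas phase. As for the shift, with B3LYP-D3(BJ)/def2-SVP as the reference, PBE0-D3(BJ)/def2-SVP//B3LYP-D3(BJ)/def2-SVP moves the barrier, counted from the separated molecules, by no more than 0.4 kcal/mol, in electronic energy in the gas phase: the two values count as about the same.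

Same functional name, another basis set: PBE0-D3(BJ)/def2-TZVP. What does the saddle point carry now? This single point yields a 10.6 kcal/mol barrier in electronic energy above the separated molecules at PBE0-D3(BJ)/def2-TZVP//B3LYP-D3(BJ)/def2-SVP in the gas phase. The two sides come out with a reaction energy that comes to -56.9 kcal/mol in electronic energy between the separate, relaxed molecules of the two sides at PBE0-D3(BJ)/def2-TZVP//B3LYP-D3(BJ)/def2-SVP in the gas phase. Counted as a shift, with B3LYP-D3(BJ)/def2-SVP as the reference, PBE0-D3(BJ)/def2-TZVP//B3LYP-D3(BJ)/def2-SVP gives a barrier, counted from the separated molecules, that is 2.7 kcal/mol higher, in electronic energy in the gas phase.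

Two levels remain, both with the basis set just used. The saddle point has a 14.8 kcal/mol barrier in electronic energy above the separated molecules at ωB97X-D/def2-TZVP//B3LYP-D3(BJ)/def2-SVP in the gas phase. For the two sides the step shows a reaction energy that comes to -53.9 kcal/mol in electronic energy between the separate, relaxed molecules of the two sides at ωB97X-D/def2-TZVP//B3LYP-D3(BJ)/def2-SVP in the gas phase. With B3LYP-D3(BJ)/def2-SVP as the reference, ωB97X-D/def2-TZVP//B3LYP-D3(BJ)/def2-SVP gives a barrier, counted from the separated molecules, that is 6.9 kcal/mol higher, in electronic energy in the gas phase.

The remaining level has, for the saddle point, a 12.2 kcal/mol barrier in electronic energy above the separated molecules at ωB97M-V/def2-TZVP//B3LYP-D3(BJ)/def2-SVP in the gas phase. Between reactants and product there is a reaction energy that comes to -55.6 kcal/mol in electronic energy between the separate, relaxed molecules of the two sides at ωB97M-V/def2-TZVP//B3LYP-D3(BJ)/def2-SVP in the gas phase. Last comes the shift: with B3LYP-D3(BJ)/def2-SVP as the reference, ωB97M-V/def2-TZVP//B3LYP-D3(BJ)/def2-SVP gives a barrier, counted from the separated molecules, that is 4.3 kcal/mol higher, in electronic energy in the gas phase.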